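`C=C(c1ccc(C(F)(F)F)cc1)/[CH:4]=[CH:6]\[CH:8]=[CH:1]/[CH3:5]>>C=C(c1ccc(C(F)(F)F)cc1)[CH2:4]/[CH:6]=[CH:8]\[CH:1]=[CH2:5]`

`C=C(OC)/[CH:4]=[CH:6]\[CH:8]=[CH:1]/[CH3:5]>>C=C(OC)[CH2:4]/[CH:6]=[CH:8]\[CH:1]=[CH2:5]`

Taken from left to right as drawn, the one reaction is a [1,5]-sigmatropic hydrogen shift and so is the other.

Both reactions are built on the same chain of seven carbons: a terminal methylene, an unlabelled alkene carbon that bears the varied group, then C4, C6, C8, C1 and C5 in a row. On the left-hand side of each, C5 is a methyl carbon at the end of the chain and carries H5, and double bonds alternate with single bonds along the chain, with C6-C4 and C1-C8 among the double bonds. On the right-hand side, C4 is a saturated methylene carbon between the unlabelled carbon and C6, and it carries the former H5, while C5 is a terminal methylene carbon. H5-C4 forms and H5-C5 breaks. C5-C1 rises to a double bond, and so does C8-C6. C1-C8 drops to a single bond, and so does C6-C4. The one changed group stands on the unlabelled carbon. In the 4-(trifluoromethyl)phenyl member, that carbon is bonded to a benzene ring, with the trifluoromethyl group on the ring carbon opposite the point of attachment. In the methoxy member, it is bonded to an oxygen that carries a methyl group. On both sides of both reactions, the group's carbon is bonded directly to C4, so the group sits next to an atom whose bonds change and on none of them.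

Two reaction energies within 1.0 kcal/mol of each other are too close to call; otherwise the more negative one is named as the lower; neither the kind of energy nor the medium changes: each number is an electronic reaction energy in the gas phase; reactants and products keep the structures optimised at B3LYP-D3(BJ)/def2-SVP, at whichever level their energy is computed; right-hand side less left-hand side, taken between the reactant and the product, each at its lowest located minimum: that is either member's reaction energy. At B3LYP/def2-SVP the 4-(trifluoromethyl)phenyl member shows a reaction energy of 4.4 kcal/mol, the methoxy member one of 5.8 kcal/mol; the 4-(trifluoromethyl)phenyl member's reaction energy is the lower of the two, by 1.4 kcal/mol. Taken at B3LYP-D3(BJ)/def2-SVP, the reaction energy is 4.6 kcal/mol in the 4-(trifluoromethyl)phenyl member's case and 5.2 kcal/mol in the methoxy member's; with a difference of 0.6 kcal/mol no lower member is named. On paper, the methoxy member's reaction forwards and the 4-(trifluoromethyl)phenyl member's backwards add up to an exchange, whose energy is the methoxy member's reaction energy less the 4-(trifluoromethyl)phenyl member's. Putting B3LYP-D3(BJ)/def2-SVP in place of B3LYP/def2-SVP shifts the 4-(trifluoromethyl)phenyl member's reaction energy by +0.2 kcal/mol and the methoxy member's by -0.6 kcal/mol; the difference between the two changes by 0.8 kcal/mol, from +1.4 kcal/mol to +0.6 kcal/mol. The count for this class covers 146 pairs built from 105 reactions: the median shift of a reaction energy is 0.6 kcal/mol in size, the median change of a difference 0.4 kcal/mol; eight in ten differences change by 0.8 kcal/mol or less; ranking is possible at B3LYP/def2-SVP for 77 pairs: at B3LYP-D3(BJ)/def2-SVP the ranking comes out the same in 68, opposite in none, too close to call in 9; that count includes this pair. For a pair of the class that was not counted, no correction is applied: the difference at B3LYP/def2-SVP is taken over at B3LYP-D3(BJ)/def2-SVP, and eight times out of ten that misses by 0.8 kcal/mol or less; of the 77 ranked pairs the ranking survives in 68; one reaction energy alone shifts by 0.6 kcal/mol in the median, more than the 0.4 kcal/mol of a difference but short of double; the 0.8 kcal/mol reflects how the differences scatter, not how accurate either level is. Carried over unchanged, this pair's difference would be off by 0.8 kcal/mol, within the 0.8 kcal/mol allowed; the 4-(trifluoromethyl)phenyl member lies lower at B3LYP/def2-SVP, while at B3LYP-D3(BJ)/def2-SVP no lower member can be named.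

How often such an estimate holds was counted on some computed cases of the class; for further cases it may hold less often.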